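`[H]/N=[C:2](/C)[C@H:8](O)[C:1](O)=[O:3]`

C2-O3 forms and C8-C2 breaks. That is the core of the step, and I start there. The reactant is `[H]/N=[C:2](/C)[C@H:8](O)[C:1](O)=[O:3]`. C2 is the imine carbon; it carries a methyl group and is bonded to C8. C8 carries a hydroxyl group and a hydrogen, and it is bonded to C1, the carbon of the acid group. O3 is the carbonyl oxygen on C1.

Now I follow the atoms. The imine carbon leaves C8 and lands on O3. I read the product as `[H]/N=[C:2](/C)[O:3]/[C:1](O)=[CH:8]/O`. In the same step, C8-C1 rises to a double bond. C1-O3 drops to a single bond. I commit to that bookkeeping: four bonds change, and all four lie among C2, C8, C1 and O3. At the saddle point these reacting atoms form a ring of four atoms.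

The geometries come next. The saddle point and the minima on both sides of it were optimised at B3LYP-D3(BJ)/def2-SVP in the gas phase. Every other level is a single point on those geometries.

What do I want to know? How high is the barrier for this migration? And how does the number differ when the level is another one? I need a convention before any number: energies are given in electronic energy at B3LYP-D3(BJ)/def2-SVP in the gas phase, unless something else is named, and a barrier is counted from the minimum at the reactant end of the path.

I take the shifts one at a time, starting with the level whose name stands closest to the geometry's own. The calculation finds that in electronic energy in the gas phase, the change from B3LYP-D3(BJ)/def2-SVP to B3LYP/def2-SVP//B3LYP-D3(BJ)/def2-SVP moves the barrier, counted from the minimum at the reactant end of the path, by 0.3 kcal/mol, which counts as about the same. Next level, with the other basis set in its name. Here, in electronic energy in the gas phase, the change from B3LYP-D3(BJ)/def2-SVP to M06-2X/def2-TZVP//B3LYP-D3(BJ)/def2-SVP raises the barrier, counted from the minimum at the reactant end of the path, by 4.0 kcal/mol. Then the remaining level, and for it in electronic energy in the gas phase, the change from B3LYP-D3(BJ)/def2-SVP to ωB97M-V/def2-TZVP//B3LYP-D3(BJ)/def2-SVP raises the barrier, counted from the minimum at the reactant end of the path, by 4.2 kcal/mol.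

That settles the shifts. Now the barriers themselves, in the same order of levels: on the geometries optimised at B3LYP-D3(BJ)/def2-SVP, the saddle point's and those of the minima on both sides, the barrier in electronic energy above the minimum at the reactant end of the path in the gas phase comes to 67.9 kcal/mol at B3LYP-D3(BJ)/def2-SVP, 68.2 kcal/mol at B3LYP/def2-SVP, 71.9 kcal/mol at M06-2X/def2-TZVP and 72.1 kcal/mol at ωB97M-V/def2-TZVP.

One question is still open. Where does the product minimum lie against the reactant minimum? The geometry's own level gives a reaction energy in electronic energy between the minima at the two ends of the path at B3LYP-D3(BJ)/def2-SVP in the gas phase that comes to 24.2 kcal/mol. The second level has a reaction energy in electronic energy between the minima at the two ends of the path at B3LYP/def2-SVP//B3LYP-D3(BJ)/def2-SVP in the gas phase that comes to 23.3 kcal/mol. For the third level I note a reaction energy in electronic energy between the minima at the two ends of the path at M06-2X/def2-TZVP//B3LYP-D3(BJ)/def2-SVP in the gas phase that comes to 22.7 kcal/mol. The fourth level yields a reaction energy in electronic energy between the minima at the two ends of the path at ωB97M-V/def2-TZVP//B3LYP-D3(BJ)/def2-SVP in the gas phase that comes to 25.3 kcal/mol.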